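`C[CH:6]=[C:4]=O.FC=[C:1]=[O:8]`

Methyl on C6, fluorine on the carbon next to C1: `C[CH:6]=[C:4]=O.FC=[C:1]=[O:8]>>C[C@@H:6]1[C:4](=O)[O:8]/[C:1]1=C\F`.

As drawn, from left to right, this step is a [2+2] cycloaddition of two ketenes to a 4-alkylidene beta-lactone (the diketene type).

On the left stand two separate ketenes, methylketene `C[CH:6]=[C:4]=O` and fluoroketene `[O:8]=[C:1]=CF`. On the right stands one molecule, `C[C@@H:6]1[C:4](=O)[O:8]/[C:1]1=C\F`, holding a single four-membered ring. Two bonds form. C6-C1 forms between the methyl-bearing end of methylketene and the central carbon of fluoroketene. C4-O8 forms between the central carbon of methylketene and the oxygen of fluoroketene. C6-C4 drops to a single bond and C1-O8 drops to a single bond, and both stand in the ring as its remaining sides. C6 is a stereocentre in the product, carrying its methyl group and its hydrogen, and the drawing gives it one configuration. C1 ends up as a ring carbon with an exocyclic double bond, whose outer carbon carries the fluorine and is drawn with one alkene geometry.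

The two reaction energies told here are taken between the separate, relaxed molecules of the two sides, as the product side's energy less the reactant side's; geometries, harmonic frequencies and energies are all computed at B3LYP-D3(BJ)/def2-SVP in the gas phase; throughout this class two molecules become one. The correction of this step is +4.8 kcal/mol: its reaction energy is -41.0 kcal/mol in electronic energy and -36.2 kcal/mol with zero-point energy. The correction is a change in zero-point energy, the energy that every vibration keeps even at absolute zero: where two molecules join, part of their translation and rotation turns into new vibrations, which add to the product side's zero-point energy. For the 22,029 computed steps of whatever class in which two molecules become one, the largest with 28 non-hydrogen atoms, the median of the corrections is +4.5 kcal/mol and four in five fall between +3.4 kcal/mol and +5.6 kcal/mol; where no class is known, add 4.5 kcal/mol to the electronic reaction energy and keep a margin of 1.1 kcal/mol. That count is mostly of cycloadditions, though, and a whole class of any kind can lie outside its margin. Set apart as this class, 134 counted steps show a median correction of +4.1 kcal/mol, with +3.8 kcal/mol to +4.7 kcal/mol for four in five; this step lies over that range. On a further step of the class the estimate of the reaction energy with zero-point energy is its electronic reaction energy plus 4.1 kcal/mol, give or take 0.6 kcal/mol (how far that range reaches from its median); the two margins come from how far the corrections scatter; the error of the level itself is in neither. On this step the coarser rule gives -36.5 kcal/mol against -36.2 kcal/mol computed: 0.3 kcal/mol apart, inside the coarser rule's margin of 1.1 kcal/mol. With the class known, -41.0 kcal/mol plus 4.1 kcal/mol comes to -36.9 kcal/mol, which leaves 0.7 kcal/mol to the computed -36.2 kcal/mol, outside the class's margin of 0.6 kcal/mol; here the coarser rule comes nearer.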